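The bonds to make and break sit in the reaction `N=[C:4]=[CH2:3].[H]/N=C(\C)[CH:9](C)[NH2:2]>>[H]/N=[CH:4]/[CH3:3].[H]/N=C(C)/[C:9](C)=[N:2]\[H]`: C4-H9 forms, C3-H2 forms, C9-H9 breaks and N2-H2 breaks. A class here gathers steps in which the same bonds change; in this step two carbon-hydrogen bonds form, a carbon-hydrogen bond breaks, a hydrogen-nitrogen bond breaks, a carbon-nitrogen single bond becomes a double bond and a carbon-carbon double bond becomes a single bond; its fellow members are steps that start from two molecules, from a public data set, recomputed here. In the steps of one class the same bonds change and the same ones share an atom; the members have at most 10 non-hydrogen atoms.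

One molecule, `[CH2:3]=[C:4]=N`, is a ketenimine, a chain of two carbons and a nitrogen. C3 is its methylene end, with two hydrogens and a double bond to C4. C4 bears no hydrogen and is also double-bonded to the nitrogen, which bears one hydrogen. The other molecule, `[H]/N=C(\C)[CH:9](C)[NH2:2]`, is an amino imine on a chain of four carbons. C9 bears a methyl group, H9, the amino nitrogen N2 and the imine carbon, which has the second methyl group. N2 bears two hydrogens, one of them H2. The two hydrogens that change partners sit on neighbouring atoms of this molecule and go to neighbouring atoms of the ketenimine. At the saddle point the reacting atoms form a ring of six atoms. C3-C4 drops to a single bond and C9-N2 rises to a double bond. In the imine `[H]/N=[CH:4]/[CH3:3]`, C3 is now a methyl carbon and C4 bears the former H9. In the diimine `[H]/[N:2]=[C:9](C)\C(C)=N\[H]`, the new imine unit has one hydrogen on N2 and none on C9.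

The geometries come from B3LYP-D3(BJ)/def2-SVP; the barriers, electronic energies in the gas phase, count from the separated molecules. At M06-2X/def2-TZVP this step's barrier is 48.9 kcal/mol, at ωB97M-V/def2-TZVP 48.3 kcal/mol: a move by -0.6 kcal/mol. The class's own record, 62 steps computed alike: a median move of +0.6 kcal/mol, eight of ten from -0.1 kcal/mol to +1.1 kcal/mol: this step lies under the lower end of that span. The class's median move, +0.6 kcal/mol, is smaller than the allowance, so it is the allowance that counts; for a next step of this class computed alike, add the class's median to its barrier at M06-2X/def2-TZVP and allow 0.7 kcal/mol either way for the barrier at ωB97M-V/def2-TZVP: of the steps counted, eight of ten or more bear that out. Taken as it is, this step's barrier at M06-2X/def2-TZVP misses the one at ωB97M-V/def2-TZVP by 0.6 kcal/mol; once the median is added the distance is 1.2 kcal/mol (the sum: 49.5 kcal/mol): outside the allowance; for this one step adding the median widens the miss. This step belongs to the 62 steps counted.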